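`COc1cccc(/[CH:6]=[CH:2]/[CH2:7][N:1]=[N+:9]=[N-:4])c1`

N4-C6 has to be made and N1-C7 has to be broken in `COc1cccc(/[CH:6]=[CH:2]/[CH2:7][N:1]=[N+:9]=[N-:4])c1>>COc1cccc([C@H:6]([CH:2]=[CH2:7])[N:4]=[N+:9]=[N-:1])c1`. The step drawn here, read from left to right, is a [3,3]-sigmatropic shift of an allylic azide (Winstein rearrangement).

What does the reactant carry at its carbon atoms? It is a three-carbon chain with an azide at one end and an aryl ring at the other. C7 is a methylene carbon, bonded to C2 and to N1 of the azide. C2 and C6 are joined by a double bond, each of them bearing one hydrogen, and the drawing places C7 and the aryl ring trans across that bond. The aryl ring on C6 carries a methoxy group at the meta position.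

How is the azide drawn? Its nitrogens form the chain N1, N9, N4, with N1 bound to carbon. N9 stands in the middle with a positive formal charge, and the terminal atom N4 has a negative one. Both links in this chain are drawn as double bonds, on the left and on the right of the reaction.

Which atoms lie between the two reacting ends? The sequence C6, C2, C7, N1, N9, N4 runs unbranched from the alkene carbon that bears the aryl ring to the terminal nitrogen.

What is new in the product? N4-C6 is a new bond, C7-C2 rises to a double bond and C2-C6 drops to a single bond. C6 now bears the aryl ring, a hydrogen, the vinyl group and the azide, and it is drawn with one defined configuration. C7 is the methylene end of a terminal alkene. N1 is now the terminal nitrogen, with the negative formal charge.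

Electronic energies in the gas phase, barriers from the reactant at its lowest located minimum; both levels on geometries from B3LYP-D3(BJ)/def2-SVP. From B3LYP/def2-SVP to B3LYP-D3(BJ)/def2-SVP this step's barrier goes from 28.0 kcal/mol to 25.1 kcal/mol: by -2.9 kcal/mol. The class's own record, 46 steps computed alike: a median move of -2.7 kcal/mol, eight of ten from -2.9 kcal/mol to -2.3 kcal/mol: this step lies at the lower edge of that span. A next step of this class computed alike: its barrier at B3LYP/def2-SVP plus the class's median, give or take 0.4 kcal/mol, is what to expect at B3LYP-D3(BJ)/def2-SVP: it held in eight of ten or more of these steps. For this step the sum is 25.3 kcal/mol and the barrier at B3LYP-D3(BJ)/def2-SVP 25.1 kcal/mol: 0.2 kcal/mol apart, within the allowance; without the median added the miss is 2.9 kcal/mol; this step is one of the 46 steps counted.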